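At the reactant end of the path, before any bond has started to change, there is one molecule, and the step it enters is drawn as `C[C@H:5]1[CH:1]=[C:3](c2ccoc2)[CH2:2][C:4](=O)[O:6]1>>C/[CH:5]=[CH:1]\[C:3](c1ccoc1)=[CH2:2].O=[C:4]=[O:6]`. As drawn, from left to right, this step is a retro-hetero-Diels-Alder loss of carbon dioxide from a 3,6-dihydro-2-pyranone to a diene. The reactant, `C[C@H:5]1[CH:1]=[C:3](c2ccoc2)[CH2:2][C:4](=O)[O:6]1`, holds a six-membered ring of five carbons and one oxygen. Walking round the ring from the oxygen O6, one meets C4, the carbonyl carbon, which carries an oxygen outside the ring through a double bond; then C2, a methylene group; then C3 and C1, the two carbons of the one double bond in the ring; then C5, the ring carbon bonded to O6.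

The substituents are few. C5 bears a methyl group and one hydrogen, and it is the one stereocentre of the molecule. C3 bears a furan ring, joined through a furan carbon that has no bond to the furan oxygen. That furan ring therefore sits directly on one end of the ring double bond, with C1 and C2 as the neighbours of its point of attachment. C1 bears one hydrogen, and C2 bears two.

Two bonds break in this step: C2-C4, between the methylene carbon and the carbonyl carbon, and C5-O6, between the methyl-bearing carbon and the ring oxygen. No bond forms between atoms that were unconnected; the remaining four bonds change in order. C2-C3 rises to a double bond, C1-C5 rises to a double bond, and C3-C1 drops to a single bond. O6-C4 also rises to a double bond.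

Of the six ring atoms, C2, C3, C1 and C5 stay in the diene `C/[CH:5]=[CH:1]\[C:3](c1ccoc1)=[CH2:2]`, whose chain runs from the methyl-bearing C5 through C1 and C3 to the methylene end C2. The furan ring stays on C3 and the methyl group on C5, where C5 is now an alkene carbon and its stereocentre is gone. As drawn, the methyl group and C3 stand cis across the C1-C5 double bond. C4 and O6 depart with the carbonyl oxygen as `O=[C:4]=[O:6]`, carbon dioxide.

Counted from the minimum at the reactant end of the path, the energies are electronic, at B3LYP-D3(BJ)/def2-SVP in the gas phase; how far a bond has come is measured by the share made of its change in Wiberg bond order from end to end of the path. 40.6 kcal/mol is the barrier, +3.4 kcal/mol the reaction energy. The saddle point in numbers: C2-C4 1.72 Å (bond order 0.67) and C5-O6 2.31 Å (bond order 0.21). The 409 steps of its class, computed alike, have a median of 53% for how far the two breaking bonds have come at the saddle point, and eight of ten lie between 50% and 56%; here it is 54% on the mean: this step lies inside that span. Up to a reaction energy of -0.4 kcal/mol, their median, these steps make up the half with the lower reaction energies, with saddle points at a median of 53%; the other half at 54%: in this class the two halves do not part clearly; this step is of the half with the higher reaction energies. Three classes, computed alike and ordered by their median reaction energies, each with that median and, behind it, the median of how far the bonds have come at its saddle points: 223 steps of the kind a 1,3-dipolar cycloaddition of a nitrone to an alkyne: -43.3 kcal/mol, 31%; 165 steps of the kind a hetero-Diels-Alder reaction of a heterodiene with an alkene: -29.0 kcal/mol, 35%; this step's own class, 409 steps: -0.4 kcal/mol, 53%. Of every 100 steps of this step's class 0 have the bond in C2-C4's place further along at the saddle point, 100 the one in C5-O6's place, and in 0 the two are level or no call can be made; in this step C5-O6 is the further along.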